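`c1ccc(O[C:6]2=[CH:7][CH2:2][CH2:8]2)cc1>>c1ccc(O[C:6]([CH:7]=[CH2:2])=[CH2:8])cc1`

`c1coc([C:6]2=[CH:7][CH2:2][CH2:8]2)c1>>c1coc([C:6]([CH:7]=[CH2:2])=[CH2:8])c1`

One class holds both reactions shown: taken from left to right as drawn, either one is an electrocyclic ring opening of a cyclobutene.

The phenoxy member and the 2-furyl member have the same four-carbon core. On the left-hand side of each reaction, that core is a four-membered ring with one double bond in the ring and two methylene carbons; on the right-hand side, it is an open chain of four carbons with two double bonds. By labels, the ring runs from C6 through C7, C2 and C8 back to C6, and its double bond is C6-C7. The C8-C2 bond is gone on the right-hand side, so these two carbons are the methylene ends of the chain. C6-C7 drops to a single bond. C7-C2 rises to a double bond, and C8-C6 rises to a double bond. The one group that is changed stands on C6: a phenoxy group in the phenoxy member, bound through its oxygen, and a 2-furyl group in the 2-furyl member, bound through the ring carbon next to the furan oxygen. It has this place on each side. C6 is itself an atom whose bonds change, and it is next to C8, one end of the broken bond. On the right-hand side, C6 is an inner carbon of the chain.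

The four numbers rest on the structures optimised in the gas phase; lower means further towards the negative; at 1.0 kcal/mol or less apart, two reaction energies are too close to call; the reaction energies compared are electronic ones, from the single level B3LYP-D3(BJ)/def2-SVP; both reaction energies are defined alike: the difference between the reactant and the product, each at its lowest located minimum, with the left-hand side subtracted. The reaction energies in the gas phase are -9.5 kcal/mol (the phenoxy member) and -6.2 kcal/mol (the 2-furyl member); the difference comes to 3.3 kcal/mol, and the lower value belongs to the phenoxy member. The phenoxy member has a reaction energy of -10.3 kcal/mol in a conductor-like polarizable continuum model of acetonitrile, the 2-furyl member one of -6.7 kcal/mol, so that the phenoxy member lies 3.6 kcal/mol lower. The 2-furyl member's reaction energy less the phenoxy member's equals the energy of an exchange on paper, in which the 2-furyl member's reaction runs forwards and the phenoxy member's backwards. Putting the conductor-like model of acetonitrile in place of the gas phase shifts the phenoxy member's reaction energy by -0.8 kcal/mol and the 2-furyl member's by -0.5 kcal/mol; the difference reads +3.3 kcal/mol in the gas phase and +3.6 kcal/mol in the conductor-like model of acetonitrile and so changes by 0.3 kcal/mol. The count for this class covers 177 pairs built from 120 reactions: by size, reaction energies shift by 0.6 kcal/mol in the median and differences change by 0.3 kcal/mol; eight in ten differences change by no more than 0.7 kcal/mol; of 114 pairs with a lower member in the gas phase, that member is still the lower in the conductor-like model of acetonitrile in 107, the other one in none, and the call is too close in 7; this pair was itself counted for the class. On a further pair from this class, take the difference as it stands in the gas phase and use that value in the conductor-like model of acetonitrile: eight pairs out of ten stay within 0.7 kcal/mol; the lower member stays the lower in 107 of 114 pairs that can be ranked; a difference changes by 0.3 kcal/mol in the median, a reaction energy on its own shifts by 0.6 kcal/mol: at least twice as much; what is measured is the change of medium, not the error of the continuum model. Carried over unchanged, this pair's difference would be off by 0.3 kcal/mol, within the 0.7 kcal/mol allowed; and the phenoxy member keeps the lower reaction energy from the gas phase to the conductor-like model of acetonitrile.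

How often such an estimate holds was counted on some computed cases of the class; for further cases it may hold less often.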